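In `FC[C:8](CF)=[O+:5][O-:1].C[OH:3]>>C[O:3][C:8](CF)(CF)[O:5][OH:1]`, C8-O3 and O1-H3 have to be made and O3-H3 has to be broken. As drawn, from left to right, this step is an addition of the O-H bond of a single water or alcohol molecule across a carbonyl oxide, computed in the gas phase.

What stands on the left side? The carbonyl oxide is a chain of three heavy atoms, C8, O5 and O1. C8 carries two fluoromethyl groups and a double bond to O5; O5 carries the formal positive charge, and the terminal O1 the formal negative charge. Its partner is methanol, whose O3 bears a methyl group and H3.

What stands on the right side? There is one molecule, a hydroperoxide with no formal charge. C8 has four single bonds: to O3, to O5 and to the carbon of each fluoromethyl group.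

What else differs at the reacting atoms? H3 passes from O3 to O1, and C8-O5 drops to a single bond. O3 is the oxygen of a methoxy group on C8.

The comparison is of electronic energies in the gas phase; a reaction energy is the difference between the separate, relaxed molecules of the two sides; only the level of the energy changes: the geometries are those of B3LYP-D3(BJ)/def2-SVP. From B3LYP/def2-SVP to B3LYP-D3(BJ)/def2-SVP this step's reaction energy goes from -44.6 kcal/mol to -49.2 kcal/mol: the reaction energy shifts by -4.6 kcal/mol. For this class (95 counted steps), the shift has a median of -4.5 kcal/mol, eight of ten from -6.9 kcal/mol to -2.8 kcal/mol; this step, one of those counted, lies inside that span. On a further step of the class, the reaction energy at B3LYP-D3(BJ)/def2-SVP is estimated as the one at B3LYP/def2-SVP less 4.5 kcal/mol, with a margin of 2.4 kcal/mol (how far the span above reaches from its median); it is the shift's spread that the margin measures: how near either level comes to the true value is another matter. Applied to this step, the rule turns -44.6 kcal/mol into -49.1 kcal/mol (less 4.5 kcal/mol); the value computed at B3LYP-D3(BJ)/def2-SVP is -49.2 kcal/mol, 0.1 kcal/mol away, inside the margin.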